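How far does the barrier of this step depend on the level of theory?

Look at the bonds to be made and broken in `C/[C:3](=[CH:9]/[CH-:8][N+:2](c1ccccc1)=[CH2:10])[CH3:1]>>C[C:3](/[CH:9]=[CH:8]\[N:2](c1ccccc1)[CH3:10])=[CH2:1]`: H1-C10 has to form and H1-C1 has to break. On the left, N2 carries a positive formal charge and its neighbour C8 a negative one. N2 also holds the phenyl ring and the methylene carbon C10, while C8 is joined to C9, which is double-bonded to C3. C3 bears two methyl groups, and the carbon that gives up H1 is C1. So C1 and C10 stand at the two ends of the chain C1, C3, C9, C8, N2, C10. On the right, N2 and C8 carry no formal charge, and C10 is a methyl group on nitrogen. The drawing changes along the chain as well: C1-C3 rises to a double bond, C9-C8 rises to a double bond, C3-C9 drops to a single bond and N2-C10 drops to a single bond.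

The step drawn here, read from left to right, is a [1,6] shift of hydrogen from a methyl group, cis to the dipole on the far carbon of the vinyl group, to the methylene end of a vinyl azomethine ylide, giving an N-methyl-1-aminodiene.

The saddle point and the minima on both sides were optimised at B3LYP-D3(BJ)/def2-SVP in gas phase, and each other level here is a single point on those geometries. That splits your question into three. What does leaving the geometry's own level do to the barrier? How high is the barrier at each level? And where does the product lie relative to the reactant? Unless the sentence names something else, read every energy as electronic energy at B3LYP-D3(BJ)/def2-SVP in the gas phase and every barrier as measured from the reactant at its lowest located minimum.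

Start with the level whose name stands closest to the geometry's own. With B3LYP-D3(BJ)/def2-SVP as the reference, B3LYP/def2-SVP//B3LYP-D3(BJ)/def2-SVP gives a barrier, counted from the reactant at its lowest located minimum, that is 2.0 kcal/mol higher, in electronic energy in the gas phase. The next level differs in both functional and basis set. With B3LYP-D3(BJ)/def2-SVP as the reference, PBE0-D3(BJ)/def2-TZVP//B3LYP-D3(BJ)/def2-SVP moves the barrier, counted from the reactant at its lowest located minimum, by no more than 0.4 kcal/mol, in electronic energy in the gas phase: the two values count as about the same.

With the shifts in hand, turn to the barrier itself, the height of the passage of H1 from C1 to C10. In the calculation, the barrier in electronic energy above the reactant at its lowest located minimum in the gas phase, always with the saddle point and the minima on both sides as optimised at B3LYP-D3(BJ)/def2-SVP, comes to 6.1 kcal/mol at B3LYP-D3(BJ)/def2-SVP, 8.1 kcal/mol at B3LYP/def2-SVP and 6.5 kcal/mol at PBE0-D3(BJ)/def2-TZVP.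

The product remains, with its neutral nitrogen and its new carbon-carbon double bonds. The step carries a reaction energy of -22.5 kcal/mol at B3LYP-D3(BJ)/def2-SVP in the gas phase, in electronic energy, between the reactant and the product, each at its lowest located minimum. Next comes a reaction energy of -20.6 kcal/mol at B3LYP/def2-SVP//B3LYP-D3(BJ)/def2-SVP in the gas phase, in electronic energy, between the reactant and the product, each at its lowest located minimum. Then comes a reaction energy of -22.1 kcal/mol at PBE0-D3(BJ)/def2-TZVP//B3LYP-D3(BJ)/def2-SVP in the gas phase, in electronic energy, between the reactant and the product, each at its lowest located minimum.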